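Five reacting atoms make up the ring at the saddle point of this step: `CC(C)(C)/[CH:8]=[N+:6](/C)[O-:2].C[C:5]#[C:9]Br>>CC(C)(C)[C@H:8]1[N:6](C)[O:2][C:5](C)=[C:9]1Br`. What has to be known ahead of any energy is which atoms these are, and the labels tell it. C8 carries the tert-butyl group and is double-bonded to N6. N6 carries a methyl group and O2, and the alkyne carbons are C5, with its methyl group, and C9, with its bromine. C8-C9 forms and O2-C5 forms, C8-N6 drops to a single bond, and C9-C5 drops from a triple to a double bond.

The step drawn here, read from left to right, is a 1,3-dipolar cycloaddition of a nitrone to an alkyne.

On which structures do the energies rest? The saddle point and the minima on both sides were optimised at B3LYP-D3(BJ)/def2-SVP, and every other level is a single point on those geometries. Two things stay open: how high is the barrier at each level, and how far does the number differ from one level to the next?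

The setting, unless another is named: electronic energy, B3LYP-D3(BJ)/def2-SVP, the gas phase, with a barrier measured from the separated molecules. How high does the saddle point stand at the geometry's own level? The calculation gives a barrier of 10.3 kcal/mol at B3LYP-D3(BJ)/def2-SVP in the gas phase, in electronic energy, above the separated molecules. And what lies between the two ends of the step? The answer is a -55.5 kcal/mol reaction energy at B3LYP-D3(BJ)/def2-SVP in the gas phase, in electronic energy, between the separate, relaxed molecules of the two sides.

One level alone leaves the second question open. What does M06-2X/def2-TZVP make of this saddle point? Its single point comes to a barrier of 17.6 kcal/mol at M06-2X/def2-TZVP//B3LYP-D3(BJ)/def2-SVP in the gas phase, in electronic energy, above the separated molecules. How large is the shift? Set against B3LYP-D3(BJ)/def2-SVP, M06-2X/def2-TZVP//B3LYP-D3(BJ)/def2-SVP raises the barrier, counted from the separated molecules, by 7.3 kcal/mol; both barriers are in electronic energy in the gas phase. For the two ends of the step, the single points bring a -53.1 kcal/mol reaction energy at M06-2X/def2-TZVP//B3LYP-D3(BJ)/def2-SVP in the gas phase, in electronic energy, between the separate, relaxed molecules of the two sides.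

Then a third level, PBE0-D3(BJ)/def2-SVP: what does it give? On the same geometries, the calculation arrives at a barrier of 10.3 kcal/mol at PBE0-D3(BJ)/def2-SVP//B3LYP-D3(BJ)/def2-SVP in the gas phase, in electronic energy, above the separated molecules. And the shift here? Set against B3LYP-D3(BJ)/def2-SVP, PBE0-D3(BJ)/def2-SVP//B3LYP-D3(BJ)/def2-SVP moves the barrier, counted from the separated molecules, by 0.0 kcal/mol: the two values count as about the same; both barriers are in electronic energy in the gas phase. The two ends of the step, finally, are separated by a -62.1 kcal/mol reaction energy at PBE0-D3(BJ)/def2-SVP//B3LYP-D3(BJ)/def2-SVP in the gas phase, in electronic energy, between the separate, relaxed molecules of the two sides.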